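`C[N:7]=[CH2:6].C=[CH:8][CH3:5]`

Four bonds have to be dealt with before anything else is asked. C6-H8 forms and N7-H5 forms; C8-H8 breaks and C5-H5 breaks. The whole step reads `C[N:7]=[CH2:6].C=[CH:8][CH3:5]>>C[NH:7][CH3:6].C=[C:8]=[CH2:5]`. The imine `[CH2:6]=[N:7]C` takes up two hydrogen atoms, the former H8 on its carbon C6 and the former H5 on its nitrogen N7, and ends as the amine `C[NH:7][CH3:6]`. The alkene `C=[CH:8][CH3:5]` gives up both hydrogen atoms, H8 from C8 and H5 from the neighbouring methyl carbon C5, and is left as `C=[C:8]=[CH2:5]`. In the drawn structures C5-C8 rises to a double bond, and C6-N7 drops to a single bond. At the saddle point the reacting atoms form a ring of six atoms: H8, C6, N7, H5, C5 and C8.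

What has to be known next? How high is the saddle point above the two molecules, and what does the step cost from one side to the other? A number of that kind needs a convention. For this text, unless something else is named, an energy here is an electronic energy at B3LYP-D3(BJ)/def2-SVP in the gas phase, and a barrier is counted from the separated molecules. The geometries were optimised at B3LYP-D3(BJ)/def2-SVP, and every other level named below is a single point on those geometries.

For the climb, the optimisation's own level yields a 49.6 kcal/mol barrier in electronic energy above the separated molecules at B3LYP-D3(BJ)/def2-SVP in the gas phase. Between the two sides the calculation finds a 16.7 kcal/mol reaction energy in electronic energy between the separate, relaxed molecules of the two sides at B3LYP-D3(BJ)/def2-SVP in the gas phase.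

What part of that barrier belongs to the dispersion term? With the term left out, the result is a 54.5 kcal/mol barrier in electronic energy above the separated molecules at B3LYP/def2-SVP//B3LYP-D3(BJ)/def2-SVP in the gas phase. Stated directly, at B3LYP-D3(BJ)/def2-SVP, in electronic energy, the D3(BJ) dispersion term lowers the barrier, counted from the separated molecules, by 4.9 kcal/mol. The step itself then comes with a 16.5 kcal/mol reaction energy in electronic energy between the separate, relaxed molecules of the two sides at B3LYP/def2-SVP//B3LYP-D3(BJ)/def2-SVP in the gas phase.

What does the next level say of the same saddle point? It returns a 57.5 kcal/mol barrier in electronic energy above the separated molecules at M06-2X/def2-TZVP//B3LYP-D3(BJ)/def2-SVP in the gas phase. Against the starting level, going from B3LYP-D3(BJ)/def2-SVP to M06-2X/def2-TZVP//B3LYP-D3(BJ)/def2-SVP, in electronic energy in the gas phase, raises the barrier, counted from the separated molecules, by 7.9 kcal/mol. Its companion number is a 15.3 kcal/mol reaction energy in electronic energy between the separate, relaxed molecules of the two sides at M06-2X/def2-TZVP//B3LYP-D3(BJ)/def2-SVP in the gas phase.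

One level remains to be asked. Here the computed result is a 59.1 kcal/mol barrier in electronic energy above the separated molecules at ωB97M-V/def2-TZVP//B3LYP-D3(BJ)/def2-SVP in the gas phase. For the two sides it has a 16.3 kcal/mol reaction energy in electronic energy between the separate, relaxed molecules of the two sides at ωB97M-V/def2-TZVP//B3LYP-D3(BJ)/def2-SVP in the gas phase. As for the barrier's difference, going from B3LYP-D3(BJ)/def2-SVP to ωB97M-V/def2-TZVP//B3LYP-D3(BJ)/def2-SVP, in electronic energy in the gas phase, raises the barrier, counted from the separated molecules, by 9.5 kcal/mol.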